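Student: How close can somebody come to the saddle point of this carbon shuffle from the drawn structures alone, and how high does the barrier stand?

Tutor: Let me begin with what the forecaster could see. It had the reactant `C[C@H:6](N)[C:5](=O)[CH2:8][CH2:1]N`, the product `C[C@H:6](N)[CH2:8][C:5](=O)[CH2:1]N`, the list of bonds that change, the level and the medium. It had no number from any calculation.

Read the structures yourself before anything else. In the reactant the carbonyl carbon C5 is bonded to C6, which bears a methyl and an amino group, and to the methylene C8. C8 is bonded to C1, the methylene that carries the other amino group. In the product C8 is bonded to C6, and C5 is bonded to C1. Between the two pictures C6-C5 breaks and C8-C1 breaks, while C6-C8 forms and C1-C5 forms. The C5-C8 bond stands in both structures. The reacting atoms C6, C5, C8 and C1 form a ring of four atoms at the transition state.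

Now the forecast. The forecaster reasoned, mistakenly, that no lone pair of a heteroatom could assist the exchange directly; in fact the lone pairs of the amino groups on C1 and C6 can donate into the breaking bonds. It thought the carbonyl oxygen would do no more than ease the approach of C1 to C5. The forecaster pictured both breaking bonds as stretched while both forming bonds would still be long. It argued that lost bonding would find no compensation, since it pictured no continuous conjugated array in the ring. The forecaster concluded that the barrier should exceed the cost of breaking a single carbon-carbon bond. The forecaster judged that the kinds of bonds would be the same on both sides, and that the two sides should therefore differ hardly at all in energy. The forecaster inferred that the transition state should be central. It expected C1-C5 and C6-C5 to be of like length there, as bonds partly made, with C6-C5 expected to be the somewhat longer one. It reasoned that C5 would accommodate C1 before releasing C6.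

Then the calculation, geometry before energy. The saddle point shows C6-C8 at 2.67 Å and C1-C5 at 1.94 Å and C6-C5 at 1.92 Å and C8-C1 at 2.63 Å at the transition state. On the two bonds at the carbonyl carbon: C1-C5 at the transition state, 1.94 Å, and C6-C5, 1.92 Å, are about the same. To ask how much bonding sits in these contacts we need a definition: by bond order is meant the Wiberg bond order in the IAO basis, by charge the IAO charge, at B3LYP-D3(BJ)/def2-SVP on the data set's geometries. Among the forming bonds, the bond order of C6-C8 at the transition state, 0.12, is smaller than that of C1-C5, 0.50. Among the breaking bonds, the bond order of C6-C5 at the transition state, 0.52, is larger than that of C8-C1, 0.13. On the share of change of the two bonds of C8: C8-C1 has made 87% of its change in bond order at the transition state, and C6-C8 has made 12% of its change in bond order. For the ring as a whole, on average the four forming and breaking bonds stand at 49% of their change in bond order. The calculation also gives a synchronicity of 0.72 at the transition state.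

Now the heights, and a word on convention: energies are given in electronic energy at B3LYP-D3/TZVP in the gas phase, unless something else is named, and a barrier is counted from the reactant as the data set optimised it on its own. Bond orders and charges are ours, at B3LYP-D3(BJ)/def2-SVP on the geometries of the RGD1 data set; the energies are that set's own, at B3LYP-D3/TZVP; the set assigned the saddle point to this reaction with a trained classifier, and it reports no path followed from it at a DFT level. The calculation gives a barrier in electronic energy at B3LYP-D3/TZVP in the gas phase (above the reactant as the data set optimised it on its own) that comes to 78.1 kcal/mol. For the two sides it gives a reaction energy in electronic energy at B3LYP-D3/TZVP in the gas phase (between the molecules of the two sides, each as the data set optimised it on its own) that comes to -0.8 kcal/mol. For the way back it gives a reverse barrier of 78.8 kcal/mol in electronic energy at B3LYP-D3/TZVP in the gas phase (above the product as the data set optimised it on its own).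

That leaves the verdicts, item by item. On the barrier: the blind forecast of 85.0 kcal/mol for the barrier in electronic energy at B3LYP-D3/TZVP in the gas phase (above the reactant as the data set optimised it on its own) was 6.9 kcal/mol too high. On the position of the saddle point: the blind forecast that the transition state would be central holds: the transition state is central. On the forming bond at the carbonyl carbon: the blind forecast of 2.05 Å for C1-C5 at the transition state was 0.11 Å too long, which counts as a hit. On the breaking bond at the same carbon: the forecast of 2.12 Å for C6-C5 was 0.20 Å too long.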